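`C/[C:7](C(=O)C(F)(F)F)=[S+:8]\[O-:5].C[C:4]#[C:6]CC#N`

The ring of five reacting atoms at the saddle point, C7, S8, O5, C4 and C6, belongs to the step `C/[C:7](C(=O)C(F)(F)F)=[S+:8]\[O-:5].C[C:4]#[C:6]CC#N>>C[C@:7]1(C(=O)C(F)(F)F)[S:8][O:5][C:4](C)=[C:6]1CC#N`. As drawn, from left to right, this step is a 1,3-dipolar cycloaddition of a sulfine (a thiocarbonyl oxide) to an alkyne. This sulfine has two forms, and this step starts from the one with the larger group on carbon across from the oxygen; its barrier and reaction energy count from that form alone.

Read from the drawing, C7 carries a methyl group and a carbonyl group bearing a trifluoromethyl group, and it is double-bonded to S8, which holds O5. The alkyne contributes C4, with its methyl group, and C6, with its cyanomethyl group. Two bonds form, C7-C6 and O5-C4. C7-S8 drops to a single bond, and C6-C4 stands as a double bond in `CC1=C(CC#N)[C@@](C)(C(=O)C(F)(F)F)SO1`.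

The saddle point and the minima on both sides were optimised at B3LYP-D3(BJ)/def2-SVP, and every other level in this discussion is a single point on those geometries. How high does the saddle point stand above the separated molecules? How far does that number differ from level to level, and what reaction energy goes with it at each?

Here the level is B3LYP-D3(BJ)/def2-SVP in the gas phase, energies are told in electronic energy and a barrier is measured from the separated molecules, save where something else is named. For the saddle point of this step, the calculation arrives at a barrier that comes to 13.9 kcal/mol above the separated molecules, in electronic energy at B3LYP-D3(BJ)/def2-SVP in the gas phase. The step as drawn carries a reaction energy of -61.4 kcal/mol between the separate, relaxed molecules of the two sides, in electronic energy at B3LYP-D3(BJ)/def2-SVP in the gas phase. These two values are the reference for each shift that comes next.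

The first single point on these geometries yields a barrier that comes to 23.9 kcal/mol above the separated molecules, in electronic energy at B3LYP/6-31G(d)//B3LYP-D3(BJ)/def2-SVP in the gas phase. The step as drawn then carries a reaction energy of -48.7 kcal/mol between the separate, relaxed molecules of the two sides, in electronic energy at B3LYP/6-31G(d)//B3LYP-D3(BJ)/def2-SVP in the gas phase. Going from B3LYP-D3(BJ)/def2-SVP to B3LYP/6-31G(d)//B3LYP-D3(BJ)/def2-SVP, in electronic energy in the gas phase, raises the barrier, counted from the separated molecules, by 10.0 kcal/mol.

Another single point brings a barrier that comes to 21.3 kcal/mol above the separated molecules, in electronic energy at PBE0-D3(BJ)/def2-TZVP//B3LYP-D3(BJ)/def2-SVP in the gas phase. Beside it stands a reaction energy of -52.0 kcal/mol between the separate, relaxed molecules of the two sides, in electronic energy at PBE0-D3(BJ)/def2-TZVP//B3LYP-D3(BJ)/def2-SVP in the gas phase. Going from B3LYP-D3(BJ)/def2-SVP to PBE0-D3(BJ)/def2-TZVP//B3LYP-D3(BJ)/def2-SVP, in electronic energy in the gas phase, raises the barrier, counted from the separated molecules, by 7.4 kcal/mol.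

The third single point yields a barrier that comes to 24.4 kcal/mol above the separated molecules, in electronic energy at ωB97M-V/def2-TZVP//B3LYP-D3(BJ)/def2-SVP in the gas phase. With it comes a reaction energy of -52.7 kcal/mol between the separate, relaxed molecules of the two sides, in electronic energy at ωB97M-V/def2-TZVP//B3LYP-D3(BJ)/def2-SVP in the gas phase. Going from B3LYP-D3(BJ)/def2-SVP to ωB97M-V/def2-TZVP//B3LYP-D3(BJ)/def2-SVP, in electronic energy in the gas phase, raises the barrier, counted from the separated molecules, by 10.5 kcal/mol.

Two single points remain, and they share a functional and differ in basis set. The first of them shows a barrier that comes to 19.6 kcal/mol above the separated molecules, in electronic energy at ωB97X-D/def2-SVP//B3LYP-D3(BJ)/def2-SVP in the gas phase. Its counterpart for the whole step is a reaction energy of -66.5 kcal/mol between the separate, relaxed molecules of the two sides, in electronic energy at ωB97X-D/def2-SVP//B3LYP-D3(BJ)/def2-SVP in the gas phase. Going from B3LYP-D3(BJ)/def2-SVP to ωB97X-D/def2-SVP//B3LYP-D3(BJ)/def2-SVP, in electronic energy in the gas phase, raises the barrier, counted from the separated molecules, by 5.7 kcal/mol.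

The second shows a barrier that comes to 27.6 kcal/mol above the separated molecules, in electronic energy at ωB97X-D/def2-TZVP//B3LYP-D3(BJ)/def2-SVP in the gas phase. Its counterpart for the whole step is a reaction energy of -48.8 kcal/mol between the separate, relaxed molecules of the two sides, in electronic energy at ωB97X-D/def2-TZVP//B3LYP-D3(BJ)/def2-SVP in the gas phase. Going from B3LYP-D3(BJ)/def2-SVP to ωB97X-D/def2-TZVP//B3LYP-D3(BJ)/def2-SVP, in electronic energy in the gas phase, raises the barrier, counted from the separated molecules, by 13.7 kcal/mol.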